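Notes on this pair, starting from the drawings. The three-atom molecule is `[CH:6]#[N+:1][NH-:5]`: C6 is the end carbon and carries one hydrogen, N1 is the central atom with the formal plus charge, and N5 is the end nitrogen with one hydrogen and the formal minus charge. The alkene is `CC(C)(C)O[CH:9]=[C:7](C)C`. C9 carries one hydrogen and the tert-butoxy oxygen; its double-bond partner C7 carries two methyl groups and no hydrogen.

Each end of the three-atom molecule has to reach one alkene carbon, and there are two ways to pair them. The methyl-bearing carbon at carbon path is `[CH:6]#[N+:1][NH-:5].CC(C)(C)O[CH:9]=[C:7](C)C>>CC(C)(C)O[C@H:9]1[NH:5][N:1]=[CH:6][C:7]1(C)C`: C6-C7 and N5-C9 form. The methyl-bearing carbon at nitrogen path is `[CH:6]#[N+:1][NH-:5].CC(C)(C)O[CH:9]=[C:7](C)C>>CC(C)(C)O[C@H:9]1[CH:6]=[N:1][NH:5][C:7]1(C)C`: C6-C9 and N5-C7 form. Each product holds a five-membered ring of C6, N1, N5, C7 and C9, and C7-C9 drops to a single bond and N1-C6 to a double bond in both. The tert-butoxy carbon has N5 as its ring neighbour in `CC(C)(C)O[C@H:9]1[NH:5][N:1]=[CH:6][C:7]1(C)C` and C6 in `CC(C)(C)O[C@H]1C=NNC1(C)C`.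

The forecaster pictured the alkene as the electron-rich partner and the three-atom molecule as the electron-poor one. It reasoned that the controlling interaction would be donation from the filled alkene orbital into the empty orbital of the other partner. The forecaster thought that the filled orbital would have its larger lobe on C7, and, probably mistakenly, that the two methyl groups would enrich that carbon further; methyl groups there tend instead to push π density towards C9. It reasoned that the empty orbital would have its larger lobe on C6, and that N5 would be the nucleophilic end. The forecaster argued that the best overlap should pair C6 with C7 and N5 with C9. The forecaster thought that nitrogen and oxygen on one ring carbon would be a stabilising arrangement. The forecaster thought that the other pairing would fight the polarisation of both partners. The forecaster expected that the methyl-bearing carbon at carbon path would have the lower barrier, and it guessed a size for the gap as well.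

Energies now. The setting, unless another is named: electronic energy, ωB97M-V/def2-TZVP//B3LYP-D3(BJ)/def2-SVP, the gas phase, with a barrier measured from the separated molecules. The blind forecast that the methyl-bearing carbon at carbon path would have the lower barrier holds: the barrier in electronic energy above the separated molecules at ωB97M-V/def2-TZVP//B3LYP-D3(BJ)/def2-SVP in the gas phase on the methyl-bearing carbon at carbon path, 9.8 kcal/mol, is lower than that on the methyl-bearing carbon at nitrogen path, 12.9 kcal/mol. On the size of the split, the blind forecast of 4.0 kcal/mol for the gap by which the methyl-bearing carbon at carbon path would lie below the other, both barriers taken in electronic energy above the separated molecules at ωB97M-V/def2-TZVP//B3LYP-D3(BJ)/def2-SVP in the gas phase, came out 0.9 kcal/mol too large, which counts as a hit. The methyl-bearing carbon at carbon path is favoured over the methyl-bearing carbon at nitrogen path, of the paths computed: the barrier in electronic energy above the separated molecules at ωB97M-V/def2-TZVP//B3LYP-D3(BJ)/def2-SVP in the gas phase of the methyl-bearing carbon at carbon path lies 3.1 kcal/mol below that of the methyl-bearing carbon at nitrogen path.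

A second pair of barriers comes from the geometry method: the barrier in electronic energy above the separated molecules at B3LYP-D3(BJ)/def2-SVP in the gas phase on the methyl-bearing carbon at carbon path, 5.6 kcal/mol, is lower than that on the methyl-bearing carbon at nitrogen path, 9.3 kcal/mol. Looking on to the products, the reaction energy in electronic energy between the separate, relaxed molecules of the two sides at ωB97M-V/def2-TZVP//B3LYP-D3(BJ)/def2-SVP in the gas phase on the methyl-bearing carbon at nitrogen path, -65.7 kcal/mol, is higher than that on the methyl-bearing carbon at carbon path, -69.1 kcal/mol.

Back to the two saddle points, where the reacting atoms form a ring of five atoms in each case. The bond orders are of Wiberg's kind, in the IAO basis and the charges are IAO charges, at B3LYP-D3(BJ)/def2-SVP. The transition state is early in both paths. One saddle point shows lengths of 2.15 Å for C6-C7 and 2.74 Å for N5-C9 at the transition state of the methyl-bearing carbon at carbon path. At the transition state of the methyl-bearing carbon at carbon path, N5-C9 is less advanced than C6-C7. Its counterpart shows lengths of 2.31 Å for C6-C9 and 2.38 Å for N5-C7 at the transition state of the methyl-bearing carbon at nitrogen path. At the transition state of the methyl-bearing carbon at nitrogen path, C6-C9 and N5-C7 are about equally far along.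

Then the charges at the two ends of the three-atom molecule. At the carbon end, the charge on C6 at the transition state of the methyl-bearing carbon at nitrogen path, -0.17 e, and that at the transition state of the methyl-bearing carbon at carbon path, -0.16 e, are about the same. At the nitrogen end, the charge on N5 at the transition state of the methyl-bearing carbon at nitrogen path, -0.37 e, is more positive than that at the transition state of the methyl-bearing carbon at carbon path, -0.45 e.

Does the charge on N5 at the transition state go along with the barrier here?

In this pair the lower barrier in electronic energy above the separated molecules at ωB97M-V/def2-TZVP//B3LYP-D3(BJ)/def2-SVP in the gas phase goes with the more negative charge on N5 at the transition state.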